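Begin with the neighbours, and look at them here: `C(Oc1ccccc1)CN[CH2:7][C@@H:8]1[C@H:4]([O:6][CH2:5][CH2:2][O:1]1)[c:3]1ccccc1`. On C4 sits a phenyl group, attached through its carbon C3. On C8 sits C7, a methylene carbon bonded to a secondary amine nitrogen, and from that nitrogen an ethylene chain runs out to an ether oxygen and a second phenyl ring. C8 and C4 are bonded to each other, and each carries a drawn stereo mark, which puts the two substituents on adjacent ring carbons.

The step is a 1,4-dioxane ring moving out of its chair. The atoms that move are the ring itself, C8-C4-O6-C5-C2-O1, with O1 bonded back to C8. The ring oxygens O1 and O6 face each other across it, and C2 and C5 are plain methylene carbons. OrbMol v2 (a neural network potential) yielded the geometries and energies.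

What does the drawing leave open? It leaves the fold of the ring and the stance of its neighbours. Which way do C7 and C3 point at the start? In the chair, C7 on C8 is equatorial and C3 on C4 is equatorial. Where does the ring go from there? A chair lies at the start and a twist-boat at the end. How deep is the pucker at each point? In the chair the ring's puckering amplitude is 0.57 Å, at the transition state 0.59 Å, in the twist-boat 0.74 Å.

Now, what does the step cost you? Counting starts at the starting minimum, in gas-phase electronic energy, unless noted. The ring makes a climb of 10.4 kcal/mol in electronic energy to the saddle point, and the same step also presents a barrier of 10.1 kcal/mol in free energy at 298 K, low modes after Grimme. The barrier comes from one starting conformer. The twist-boat sits behind 4.8 kcal/mol in electronic energy for the reverse step. The end lies 5.6 kcal/mol above the start in electronic energy. In free energy at 298 K, the end minus the start is 5.5 kcal/mol. The potential was fitted to ωB97M-V with def2-TZVPD. Every value here belongs to this one ring, with its phenyl group on C4 and its amine arm on C8. This is the first leg of a ring inversion; the way on to the other chair was not computed.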